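One bond has to be made in `CO[C:11](/[CH:3]=[CH:4]\[CH:10]=[CH2:7])=[CH:9]/[CH:1]=[CH2:2]>>CO[C:11]1=[CH:3]/[CH:4]=[CH:10]\[CH2:7][CH2:2]/[CH:1]=[CH:9]\1`: C7-C2 forms, joining the two ends of the chain, and the drawing shows no bond that has to break. The rest is a reshuffle of the double bonds along the backbone. C7-C10, C4-C3, C11-C9 and C1-C2 each drop to a single bond, and C10-C4, C3-C11 and C9-C1 each rise to a double bond. C11 carries the methoxy group on both sides of the arrow. The product is a ring of eight carbons.

Anyone planning this closure wants three things from the calculation. How high is the saddle point? From which point on the path should that height be counted? And how far does the figure move when the method or the surrounding medium is changed?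

As drawn, from left to right, this step is an 8 pi electrocyclic ring closure of an octatetraene. The barrier is counted from the lowest conformer of the tetraene; the reactant end of the computed path is a coiled form of the chain that lies above that conformer, so a height counted from that end is smaller and is not the barrier of the reaction.

What follows is electronic energy at ωB97M-V/def2-TZVP on geometries from B3LYP-D3(BJ)/def2-SVP in the gas phase, with each barrier counted from the reactant at its lowest located minimum, wherever nothing else is named. The figure to write in the notebook for this ring closure is an 18.2 kcal/mol barrier in electronic energy above the reactant at its lowest located minimum at ωB97M-V/def2-TZVP//B3LYP-D3(BJ)/def2-SVP in the gas phase.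

That figure has a neighbour on the same path. Start the count at the reactant end of the path, and the calculation shows an 8.4 kcal/mol barrier in electronic energy above the minimum at the reactant end of the path at ωB97M-V/def2-TZVP//B3LYP-D3(BJ)/def2-SVP in the gas phase. The saddle point is one and the same in both counts, and anyone quoting a figure has to say where the count starts.

Next comes the method. Keep the structures as they are, work out only the energies again, and see what each method returns. The barrier in electronic energy above the reactant at its lowest located minimum in the gas phase, always with the saddle point and the minima on both sides as optimised at B3LYP-D3(BJ)/def2-SVP, comes to 14.7 kcal/mol at B3LYP-D3(BJ)/def2-SVP, 15.4 kcal/mol at B3LYP-D3(BJ)/def2-TZVP, 14.1 kcal/mol at PBE0-D3(BJ)/def2-TZVP and 18.2 kcal/mol at ωB97M-V/def2-TZVP. Two of these can be held directly against the level that supplied the geometries. Set against B3LYP-D3(BJ)/def2-SVP, B3LYP-D3(BJ)/def2-TZVP//B3LYP-D3(BJ)/def2-SVP moves the barrier, counted from the reactant at its lowest located minimum, by 0.7 kcal/mol: the two values count as about the same; both barriers are in electronic energy in the gas phase. Likewise, set against B3LYP-D3(BJ)/def2-SVP, PBE0-D3(BJ)/def2-TZVP//B3LYP-D3(BJ)/def2-SVP moves the barrier, counted from the reactant at its lowest located minimum, by 0.6 kcal/mol: the two values count as about the same; both barriers are in electronic energy in the gas phase.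

One last question is left for anyone choosing what to run the closure in. How far does the figure move then? Take the cases in turn. Going from the gas phase to a conductor-like polarizable continuum model of toluene at B3LYP-D3(BJ)/def2-SVP, in electronic energy, moves the barrier, counted from the reactant at its lowest located minimum, by 0.4 kcal/mol: the two values count as about the same. Next, going from the gas phase to the SMD (solvation model based on density) continuum model of toluene at B3LYP-D3(BJ)/def2-SVP, in electronic energy, moves the barrier, counted from the reactant at its lowest located minimum, by 0.2 kcal/mol: the two values count as about the same. Then, going from the gas phase to a conductor-like polarizable continuum model of acetonitrile at B3LYP-D3(BJ)/def2-SVP, in electronic energy, moves the barrier, counted from the reactant at its lowest located minimum, by 0.6 kcal/mol: the two values count as about the same. Last, going from the gas phase to the SMD (solvation model based on density) continuum model of acetonitrile at B3LYP-D3(BJ)/def2-SVP, in electronic energy, moves the barrier, counted from the reactant at its lowest located minimum, by 0.2 kcal/mol: the two values count as about the same.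

Where does all this lead, in energy terms, once the ring is shut? The closure shows a -20.9 kcal/mol reaction energy in electronic energy between the minima at the two ends of the path at B3LYP-D3(BJ)/def2-SVP in the gas phase. The step shows a -23.1 kcal/mol reaction energy in electronic energy between the minima at the two ends of the path at ωB97M-V/def2-TZVP//B3LYP-D3(BJ)/def2-SVP in the gas phase.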